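`C[B:3](C)[CH2:4][C:9](c1ccncc1)=[O:5]`

Note to self: read the drawing before anything else. On the left, the carbonyl carbon C9 carries a pyridine ring and the methylene carbon C4, and C4 carries boron B3, which bears two methyl groups: `C[B:3](C)[CH2:4][C:9](c1ccncc1)=[O:5]>>C[B:3](C)[O:5][C:9](c1ccncc1)=[CH2:4]`. As drawn, from left to right, this step is a 1,3-shift of boron from carbon to oxygen in an alpha-boryl ketone. The ring nitrogen stands opposite the ring carbon bonded to C9. In the reactant, B3 has three bonds, to C4 and to the two methyl carbons, and C4 has two hydrogens alongside its bonds to B3 and C9. O5 is a carbonyl oxygen, bonded to C9 alone. On the right stands a boron enolate: C4 is now a terminal methylene carbon, and C9 is an alkene carbon bearing O5 and the pyridine ring. O5 has two bonds, one to C9 and one to B3, and links the enolate carbon to the dimethylboryl group. The new bond on the product side is B3-O5. B3-C4 is gone. C4-C9 rises to a double bond. C9-O5 drops to a single bond.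
Electronic energies in the gas phase are used throughout; each reaction energy is taken between the reactant and the product, each at its lowest located minimum; the two levels differ in how the energy is computed, not in the structures: the geometries are those of B3LYP-D3(BJ)/def2-SVP. At M06-2X/def2-TZVP this step's reaction energy is -19.6 kcal/mol; at ωB97M-V/def2-TZVP it is -16.9 kcal/mol; that is a shift of +2.7 kcal/mol. Within the class, over 68 counted steps, the median shift is +2.8 kcal/mol, with eight of ten between +2.5 kcal/mol and +3.6 kcal/mol; this step, one of those counted, lies inside that span. As to a further step of the class, the class's rule gives that step's reaction energy at ωB97M-V/def2-TZVP as the one at M06-2X/def2-TZVP plus 2.8 kcal/mol, allowing 0.8 kcal/mol, that span's farthest reach from its median; it is the shift's spread that the margin measures: how near either level comes to the true value is another matter. Applied to this step, the rule turns -19.6 kcal/mol into -16.8 kcal/mol (plus 2.8 kcal/mol), against -16.9 kcal/mol at ωB97M-V/def2-TZVP, a gap of 0.1 kcal/mol, inside the margin.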